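`C[S@:7](=[O:5])[C:1](C)(C)[CH:4](C(F)F)C(F)F`

The sulfur S7 carries a methyl group and the oxygen O5, and it is joined to C1, a carbon that also bears two methyl groups. Next to C1 stands C4, which holds H4 and two difluoromethyl groups. The step as drawn is `C[S@:7](=[O:5])[C:1](C)(C)[CH:4](C(F)F)C(F)F>>C[S:7][OH:5].C[C:1](C)=[C:4](C(F)F)C(F)F`. The step drawn here, read from left to right, is a sulfoxide syn elimination. In it H4-O5 forms, H4-C4 and C1-S7 break, S7-O5 drops to a single bond, and C4-C1 rises to a double bond. Two molecules leave the step: `CSO` and the alkene `CC(C)=C(C(F)F)C(F)F`.

From the structures one would expect the two methyl groups on C1 to leave the C1-S7 bond weak. The forecaster expected the difluoromethyl groups to make H4 more acidic and to stabilize the partial negative charge gathering on C4. Both effects should bring the barrier below that of a plain unactivated alkyl sulfoxide. The forecaster reasoned that the forming tetrasubstituted alkene should work against them, since O5 would have to pass the methyl and difluoromethyl groups. It judged that the favourable factors would win by a small margin. The forecaster reasoned that exchanging one carbon-hydrogen and one carbon-sulfur bond for an oxygen-hydrogen bond and a second carbon-carbon bond component should be uphill in electronic energy. It expected the highly substituted alkene to pull that figure toward neutral, but it thought the fluorinated alkene would gain no special stabilization. The forecaster concluded that the reaction should stay mildly endothermic.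

Unless the sentence names something else, read every energy as electronic energy at ωB97M-V/def2-TZVP on geometries from B3LYP-D3(BJ)/def2-SVP in the gas phase and every barrier as measured from the reactant at its lowest located minimum. For this saddle point the calculation finds a barrier of 28.5 kcal/mol in electronic energy above the reactant at its lowest located minimum at ωB97M-V/def2-TZVP//B3LYP-D3(BJ)/def2-SVP in the gas phase. The blind forecast of 27.0 kcal/mol for the barrier in electronic energy above the reactant at its lowest located minimum at ωB97M-V/def2-TZVP//B3LYP-D3(BJ)/def2-SVP in the gas phase was 1.5 kcal/mol too low, which counts as a hit.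

The first correction to the bare electronic energy is zero-point energy, which gives a barrier of 24.5 kcal/mol in electronic energy with zero-point energy above the reactant at its lowest located minimum at ωB97M-V/def2-TZVP//B3LYP-D3(BJ)/def2-SVP in the gas phase. The enthalpy of activation is the difference in enthalpy between the saddle point and the reactant. Enthalpy comes next, with a barrier of 24.5 kcal/mol in enthalpy above the reactant at its lowest located minimum at ωB97M-V/def2-TZVP//B3LYP-D3(BJ)/def2-SVP in the gas phase. Free energy then enters with a barrier of 24.7 kcal/mol in free energy (harmonic, 1 atm) above the reactant at its lowest located minimum at ωB97M-V/def2-TZVP//B3LYP-D3(BJ)/def2-SVP in the gas phase. Treating the low modes separately gives a barrier of 24.5 kcal/mol in free energy (low modes after Grimme, 1 atm) above the reactant at its lowest located minimum at ωB97M-V/def2-TZVP//B3LYP-D3(BJ)/def2-SVP in the gas phase. A change of standard state gives a barrier of 24.7 kcal/mol in free energy (harmonic, 1 M) above the reactant at its lowest located minimum at ωB97M-V/def2-TZVP//B3LYP-D3(BJ)/def2-SVP in the gas phase and, with the low modes so treated, a barrier of 24.5 kcal/mol in free energy (low modes after Grimme, 1 M) above the reactant at its lowest located minimum at ωB97M-V/def2-TZVP//B3LYP-D3(BJ)/def2-SVP in the gas phase.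

Next comes the level of theory, with the structures kept fixed. On the geometries optimised at B3LYP-D3(BJ)/def2-SVP, the saddle point's and those of the minima on both sides, the barrier in electronic energy above the reactant at its lowest located minimum in the gas phase comes to 17.9 kcal/mol at B3LYP-D3(BJ)/def2-SVP, 23.7 kcal/mol at ωB97X-D/6-311+G(d,p), 22.2 kcal/mol at ωB97X-D/def2-SVP, 28.2 kcal/mol at ωB97X-D/def2-TZVP and 28.5 kcal/mol at ωB97M-V/def2-TZVP. Each of these values can also be stated as a shift against the level of the geometries. Going from B3LYP-D3(BJ)/def2-SVP to ωB97X-D/def2-SVP//B3LYP-D3(BJ)/def2-SVP, in electronic energy in the gas phase, raises the barrier, counted from the reactant at its lowest located minimum, by 4.3 kcal/mol. Likewise, going from B3LYP-D3(BJ)/def2-SVP to ωB97X-D/6-311+G(d,p)//B3LYP-D3(BJ)/def2-SVP, in electronic energy in the gas phase, raises the barrier, counted from the reactant at its lowest located minimum, by 5.8 kcal/mol. In the same way, going from B3LYP-D3(BJ)/def2-SVP to ωB97X-D/def2-TZVP//B3LYP-D3(BJ)/def2-SVP, in electronic energy in the gas phase, raises the barrier, counted from the reactant at its lowest located minimum, by 10.3 kcal/mol.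

The step leads on to its products. The path has a reaction energy that comes to 9.5 kcal/mol in electronic energy between the minima at the two ends of the path at ωB97M-V/def2-TZVP//B3LYP-D3(BJ)/def2-SVP in the gas phase. The same minima give a reaction energy that comes to 1.3 kcal/mol in electronic energy between the minima at the two ends of the path at B3LYP-D3(BJ)/def2-SVP in the gas phase. Separation of the products gives a reaction energy that comes to 16.8 kcal/mol in electronic energy between the separate, relaxed molecules of the two sides at ωB97M-V/def2-TZVP//B3LYP-D3(BJ)/def2-SVP in the gas phase. On the energy of the whole reaction, the blind forecast of 7.0 kcal/mol for the reaction energy in electronic energy between the separate, relaxed molecules of the two sides at ωB97M-V/def2-TZVP//B3LYP-D3(BJ)/def2-SVP in the gas phase was 9.8 kcal/mol too low.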